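`[CH:7]#[N+:4][O-:3].O=C1C=CC(=O)[CH:1]=[C:5]1F`

Two bonds have to be made, C7-C1 and O3-C5, in the step drawn as `[CH:7]#[N+:4][O-:3].O=C1C=CC(=O)[CH:1]=[C:5]1F>>O=C1C=CC(=O)[C@H:1]2[CH:7]=[N:4][O:3][C@@:5]12F`. C7 is the carbon end of `[CH:7]#[N+:4][O-:3]` and O3 its oxygen end, with N4 between them. C1 and C5 are the two ring carbons of `O=C1C=CC(=O)[C:5](F)=[CH:1]1` joined by the double bond that carries the fluorine, which stands on C5. C1-C5 drops to a single bond in the same step, and C7-N4 drops from a triple to a double bond. The atoms C7, N4, O3, C5 and C1 end up in a new five-membered ring, which shares C1-C5 with the six-membered ring that holds both carbonyl groups.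

The step drawn here, read from left to right, is a 1,3-dipolar cycloaddition of a nitrile oxide to an alkene.

How high is the saddle point on the way to that ring, and does it have one number or several? An energy needs a convention to begin with. The setting, unless another is named: electronic energy, ωB97M-V/def2-TZVP//B3LYP-D3(BJ)/def2-SVP, the gas phase, with a barrier measured from the separated molecules. On that footing the two molecules meet a barrier that comes to 12.1 kcal/mol in electronic energy above the separated molecules at ωB97M-V/def2-TZVP//B3LYP-D3(BJ)/def2-SVP in the gas phase.

What does vibration add to this bare value? Zero-point energy is the vibrational energy that a molecule holds even in its lowest vibrational state. Counting it, the step shows a barrier that comes to 13.3 kcal/mol in electronic energy with zero-point energy above the separated molecules at ωB97M-V/def2-TZVP//B3LYP-D3(BJ)/def2-SVP in the gas phase. Put as a shift, the barrier, counted from the separated molecules, rises by 1.2 kcal/mol when electronic energy with zero-point energy takes the place of electronic energy at B3LYP-D3(BJ)/def2-SVP in the gas phase.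

Does the picture stay put in enthalpy? The step now shows a barrier that comes to 12.4 kcal/mol in enthalpy above the separated molecules at ωB97M-V/def2-TZVP//B3LYP-D3(BJ)/def2-SVP in the gas phase. Set beside the bare value, the barrier, counted from the separated molecules, moves by 0.3 kcal/mol when enthalpy takes the place of electronic energy at B3LYP-D3(BJ)/def2-SVP in the gas phase: the two values count as about the same.

What happens on the move to free energy? The harmonic treatment brings a barrier that comes to 24.5 kcal/mol in free energy (harmonic, 1 atm) above the separated molecules at ωB97M-V/def2-TZVP//B3LYP-D3(BJ)/def2-SVP in the gas phase. As a shift, the barrier, counted from the separated molecules, rises by 12.4 kcal/mol when free energy (harmonic, 1 atm) takes the place of electronic energy at B3LYP-D3(BJ)/def2-SVP in the gas phase.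

Does the handling of the low modes count for anything? Treated after Grimme, they bring a barrier that comes to 24.7 kcal/mol in free energy (low modes after Grimme, 1 atm) above the separated molecules at ωB97M-V/def2-TZVP//B3LYP-D3(BJ)/def2-SVP in the gas phase.

And what of the standard state, the last choice to look at? With the molar standard state, the harmonic treatment brings a barrier that comes to 22.6 kcal/mol in free energy (harmonic, 1 M) above the separated molecules at ωB97M-V/def2-TZVP//B3LYP-D3(BJ)/def2-SVP in the gas phase. The treatment after Grimme, on the same standard state, brings a barrier that comes to 22.8 kcal/mol in free energy (low modes after Grimme, 1 M) above the separated molecules at ωB97M-V/def2-TZVP//B3LYP-D3(BJ)/def2-SVP in the gas phase. As a shift, the barrier, counted from the separated molecules, rises by 10.7 kcal/mol when free energy (low modes after Grimme, 1 M) takes the place of electronic energy at B3LYP-D3(BJ)/def2-SVP in the gas phase.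

Where does the step lead, once the new ring is closed?

The step has a reaction energy of -42.2 kcal/mol in electronic energy between the minima at the two ends of the path at ωB97M-V/def2-TZVP//B3LYP-D3(BJ)/def2-SVP in the gas phase.

It also has a reaction energy of -32.4 kcal/mol in electronic energy between the minima at the two ends of the path at B3LYP-D3(BJ)/def2-SVP in the gas phase.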